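`C(N(C(c1ccccc1)=O)c1ncnc(N(Cc2ccc(cc2)F)C)[c:2]1)[CH:7]=[CH2:9]`

Two bonds are in question, C7-C2 and C9-C7, in the step `C(N(C(c1ccccc1)=O)c1ncnc(N(Cc2ccc(cc2)F)C)[c:2]1)[CH:7]=[CH2:9]>>c1(ccc(cc1)CN(c1ncnc2N(C[C@@H:7]([c:2]21)[CH2:9])C(c1ccccc1)=O)C)F`. C7-C2 forms between the ring carbon C2, which carries the open valence, and the inner alkene carbon C7; C9-C7 turns into a single bond, and the drawing shows no bond that breaks. The step is a closure of a five-membered ring by an aryl radical onto an allyl group.

Next come the neighbours. C2 stands in the pyrimidine ring, flanked on one side by a carbon that carries the nitrogen with the methyl and fluorobenzyl groups, and on the other by a carbon that carries the amide nitrogen that also holds the allyl and benzoyl groups. C7 is bonded to the methylene on that amide nitrogen, and C9 is the terminal methylene. In the product, C9 is a methylene radical outside the new ring, which holds C2, C7, that methylene, the amide nitrogen and the ring carbon next to C2.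

How near do C7 and C2 come at the transition state, and how far does C9-C7 stretch there? What does the step cost, and where does the product lie?

The alkene of the reactant shows a C9-C7 length of 1.32 Å at the start of the path. The new contact has C7-C2 at 2.22 Å at the transition state, beside C9-C7 of length 1.35 Å in the transition state. The new ring and its exocyclic methylene carry a C7-C2 distance of 1.52 Å at the path's product end and a C9-C7 distance of 1.49 Å at the path's product end.

For the energies, the scale is gas-phase free energy (Grimme's treatment of low modes, 1 atm and 298 K), from the path's first minimum. The neural network potential OrbMol v2 gave both geometries and energies. The computation yields a 6.3 kcal/mol barrier. The balance of the step is a reaction energy of -30.0 kcal/mol from one end of the path to the other. One initial conformer lies behind the barrier. The potential was fitted to ωB97M-V in def2-TZVPD.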